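Here is the problem we put on the board: `[H]/[N:3]=[CH:1]/CC(C)[CH2:2][NH2:6]>>[H]/[N:6]=[CH:2]/C(C)C[CH2:1][NH2:3]`. How high is the barrier of this step, and which of the two new bonds to hydrogen, N3-H6 or C1-H2, is further along at the transition state? The level is B3LYP-D3/TZVP in the gas phase and the energies are given in electronic energy, unless something else is named; a barrier is counted from the reactant as the data set optimised it on its own. The energies are the RGD1 data set's own, at B3LYP-D3/TZVP; the set assigned the saddle point to this reaction with a trained classifier and reports no path followed from it at a DFT level; bond orders and charges are ours, at B3LYP-D3(BJ)/def2-SVP on the data set's geometries.

We read the structures to begin with. The reactant `[H]/[N:3]=[CH:1]/CC(C)[CH2:2][NH2:6]` carries an imine group at one end of the chain, with C1 double-bonded to N3, and a primary amine at the other end, with N6 on the methylene carbon C2. The product `[H]/[N:6]=[CH:2]/C(C)C[CH2:1][NH2:3]` has the two functions exchanged: C2 and N6 now make the imine, C1 and N3 the amine. The carbon chain between them and its methyl branch keep their bonds. So two hydrogens change partners. C2-H2 breaks and C1-H2 forms, carbon to carbon. N6-H6 breaks and N3-H6 forms, nitrogen to nitrogen. The C1-N3 bond drops to a single bond, and C2-N6 rises to a double bond. We count the reacting atoms around: C1, N3, H6, N6, C2, H2, a ring of six atoms.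

What do we have to decide? How far has each hydrogen come at the saddle point, and does the pair on nitrogen differ from the pair on carbon? For this we need a yardstick: charges are IAO charges and bond orders are Wiberg bond orders in the IAO basis, at B3LYP-D3(BJ)/def2-SVP on the data set's geometries.

We take the hydrogen between the nitrogens. The calculation gives N3-H6 with a bond order of 0.57 at the transition state and N6-H6 with a bond order of 0.35. For the hydrogen between the carbons it gives C1-H2 with a bond order of 0.36 and C2-H2 with a bond order of 0.54. As shares of each bond's change, N3-H6 has made 62% of its change in bond order, and C1-H2 has made 39% of its change in bond order. On the question we were asked: at the transition state, C1-H2 is less advanced than N3-H6.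

Where does the saddle point stand between the two sides as a whole? On average, the four forming and breaking bonds have made 52% of their change in bond order on average at the transition state, and this is a central transition state.

Now the energies. Reactant and product hold the same two functional groups on the same chain, and differ in where the methyl branch sits relative to them. How different are they in energy? The calculation gives a reaction energy of -0.4 kcal/mol in electronic energy at B3LYP-D3/TZVP in the gas phase (between the molecules of the two sides, each as the data set optimised it on its own). And what does it cost to exchange two hydrogens in one six-membered ring? For the forward direction the calculation gives a barrier of 47.7 kcal/mol in electronic energy at B3LYP-D3/TZVP in the gas phase (above the reactant as the data set optimised it on its own). For the way back it gives a reverse barrier of 48.1 kcal/mol in electronic energy at B3LYP-D3/TZVP in the gas phase (above the product as the data set optimised it on its own).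

The answer: a barrier of 47.7 kcal/mol in electronic energy at B3LYP-D3/TZVP in the gas phase (above the reactant as the data set optimised it on its own); N3-H6 further along than C1-H2 at the transition state.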